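The forecaster had the structures, the bonds that change, the level of theory and the medium in front of it, and it had no number of the calculation. The step it saw is `C/[N:5]=[C:2](C)/[CH:9]=[C:8](/c1ncco1)[CH3:4]>>C[NH:5]/[C:2](C)=[CH:9]\[C:8](c1ncco1)=[CH2:4]`. The step drawn here, read from left to right, is a [1,5] sigmatropic shift of hydrogen from a methyl group, cis to the imine carbon and facing the lone pair of nitrogen, to the nitrogen of a 1-azadiene, giving a dienamine.

The drawing shows the following. C4 is a methyl carbon on C8, and C8 also bears an oxazole ring. C8 is double-bonded to C9, C9 is joined by a single bond to C2, and C2 bears a methyl group and is double-bonded to N5, which carries a methyl group of its own. H4 must leave C4 and land on N5. The drawn product also asks for changes along the chain: C4-C8 rises to a double bond, C8-C9 drops to a single bond, C9-C2 rises to a double bond, and C2-N5 drops to a single bond.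

The forecaster reasoned that the hydrogen would have to pass through a geometry with only partial bonding to each end, and that it would have no real acidity in the neutral molecule to help. It judged the imine nitrogen a better hydrogen acceptor than a carbon terminus would be. The conjugation of the nitrogen lone pair in the product should lower the barrier somewhat, the forecaster argued, and the oxazole ring should stabilise the developing methylene end. The forecaster concluded that these effects would balance at one definite figure for the barrier. The overall change should be close to thermoneutral, the forecaster thought, so that making and breaking should be roughly symmetric at the transition state. It guessed a definite length for each of H4-C4 and H4-N5, and it judged that the transition state would be central.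

The calculation comes next, starting with the energies. Here the level is ωB97X-D/def2-TZVP//B3LYP-D3(BJ)/def2-SVP in the gas phase, energies are told in electronic energy and a barrier is measured from the reactant at its lowest located minimum, save where something else is named. The saddle point has a single imaginary frequency of 1781i cm-1, and the path has a single stage. The climb to that saddle point comes out as a 26.9 kcal/mol barrier above the reactant at its lowest located minimum, in electronic energy at ωB97X-D/def2-TZVP//B3LYP-D3(BJ)/def2-SVP in the gas phase. The blind forecast of 32.0 kcal/mol for the barrier in electronic energy above the reactant at its lowest located minimum at ωB97X-D/def2-TZVP//B3LYP-D3(BJ)/def2-SVP in the gas phase proved 5.1 kcal/mol too high. The step as a whole carries a 2.7 kcal/mol reaction energy between the reactant and the product, each at its lowest located minimum, in electronic energy at ωB97X-D/def2-TZVP//B3LYP-D3(BJ)/def2-SVP in the gas phase.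

The geometry of the moving hydrogen comes next. The bond that breaks starts with H4-C4 at 1.10 Å at the reactant end of the path and reaches H4-C4 at 1.39 Å at the transition state. The forecast of 1.40 Å for H4-C4 proved 0.01 Å too long, which counts as a hit. On the nitrogen side the optimised structure has H4-N5 at 1.32 Å. The forecast of 1.33 Å for H4-N5 proved 0.01 Å too long, which counts as a hit. The path ends with H4-N5 at 1.02 Å at the product end of the path.

Bond orders and charges add the electronic side. By bond order is meant the Wiberg bond order in the IAO basis, by charge the IAO charge, at B3LYP-D3(BJ)/def2-SVP. The saddle point carries a bond order of 0.44 for H4-N5 at the transition state and a bond order of 0.45 for H4-C4. Along the chain stand a bond order of 1.28 for C4-C8 and a bond order of 1.31 for C9-C2. The remaining two chain bonds show a bond order of 1.43 for C8-C9 and a bond order of 1.51 for C2-N5. The moving hydrogen has a charge of 0.16 e on H4 at the reactant end of the path and a charge of 0.21 e on H4 at the transition state. Its donor carbon has a charge of -0.40 e on C4 at the reactant end of the path and a charge of -0.46 e on C4 at the transition state, and the receiving nitrogen has a charge of -0.30 e on N5 at the reactant end of the path and a charge of -0.27 e on N5 at the transition state.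

How far have the two bonds to hydrogen come? H4-N5 stands at 50% of its change in bond order, and H4-C4 stands at 53% of its change in bond order. On average the two forming and breaking bonds stand at 51% of their change in bond order. H4-N5 makes up 53% of the stretching of the two forming and breaking bonds in the imaginary mode, and H4-C4 makes up 47% of the stretching of the two forming and breaking bonds in the imaginary mode. At the transition state, H4-C4 and H4-N5 are about equally far along. As for the position of the saddle point along the path, the blind forecast that the transition state would be central holds: this is a central transition state.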